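`C[Se@:8]([CH2:6][C:2](C(F)F)=[CH2:3])=[O:9]`

C3-O9 has to be made and C6-Se8 has to be broken, and the whole change is drawn in `C[Se@:8]([CH2:6][C:2](C(F)F)=[CH2:3])=[O:9]>>C[Se:8][O:9][CH2:3][C:2](C(F)F)=[CH2:6]`. Take the left side atom by atom. Se8 carries a methyl group, the methylene carbon C6 and O9, and the bond between Se8 and O9 is drawn double. C6 is joined to C2, C2 bears the difluoromethyl group, and C2 is double-bonded to the terminal methylene carbon C3. On the right side O9 stands between Se8 and C3, C3 is singly bonded to C2, and C2 is double-bonded to C6. So C3, which starts with no bond to oxygen, ends up holding O9, and C6, which starts on selenium, ends up with no bond to it. Read from the drawing alone, C2-C6 rises to a double bond, C3-C2 drops to a single bond, and Se8-O9 drops to a single bond. The methyl group stays on Se8 and the difluoromethyl group stays on C2 on both sides. The step drawn here, read from left to right, is a [2,3]-sigmatropic rearrangement of an allylic sulfoxide or selenoxide (the Mislow-Evans type). At the transition state the reacting atoms C3, C2, C6, Se8 and O9 form a ring of five atoms.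

The drawing shows the two ends of a path. Fix the terms of any figure at once: unless the sentence names something else, read every energy as electronic energy at B3LYP-D3(BJ)/def2-SVP in the gas phase and every barrier as measured from the minimum at the reactant end of the path; bond orders are Wiberg bond orders in the IAO basis and charges are IAO charges.

Where on the path does the transition state lie? The transition state lies at 46% of the stretch of the path in which the bonds change. Judged by how far the bond changes have come, the transition state is early. How far apart do C3 and O9 stand at that point, and C6 and Se8, and what bond order does each pair carry? In the calculation, at 46% of the stretch of the path in which the bonds change, the electronic energy at B3LYP-D3(BJ)/def2-SVP in the gas phase is 9.0 kcal/mol above the minimum at the reactant end of the path, with C3-O9 at 2.03 Å (bond order 0.38), C6-Se8 at 2.45 Å (0.46). How high a climb does O9 face on its way to C3? The climb comes out as a 9.0 kcal/mol barrier above the minimum at the reactant end of the path, in electronic energy at B3LYP-D3(BJ)/def2-SVP in the gas phase. Beside it stands a 16.7 kcal/mol barrier above the minimum at the reactant end of the path, in electronic energy at ωB97M-V/def2-TZVP//B3LYP-D3(BJ)/def2-SVP in the gas phase. The path runs in one stage.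

How close has O9 come to C3 at the close of that stretch, and how far has C6 gone from Se8? At 100% of the stretch of the path in which the bonds change, the electronic energy at B3LYP-D3(BJ)/def2-SVP in the gas phase is 8.7 kcal/mol below the minimum at the reactant end of the path, with C3-O9 at 1.45 Å (bond order 0.93), C6-Se8 at 3.01 Å (0.04). Yet at 100% of that stretch the path is not yet at its end: the energy there lies 8.3 kcal/mol above the minimum at the product end of the path. The calculation gives a -17.0 kcal/mol reaction energy between the minima at the two ends of the path, in electronic energy at B3LYP-D3(BJ)/def2-SVP in the gas phase. This step's reaction energy is better taken from ωB97M-V/def2-TZVP, which on the same geometries gives -12.0 kcal/mol.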